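`CC1=CC(=O)C[C@]2(C)CC[C@H]([C:2](C)=[O:1])C[C@]12O.[RuH:6]1<-2<-3<-4<-5<-6(<-[cH]7[cH]6[cH]2[cH]5[cH]3[cH]47)<-[NH:4](C)CC[O]1`

We begin with the organic partner, a fused pair of six-membered carbon rings, and with the place where the action is bound to it: an acetyl group on the saturated ring, with C2 bonded to O1 and to a methyl group. The other ring carries an enone, and a hydroxyl group stands on a fusion carbon. Here is the step on the board, with the ketone beside its ruthenium partner: `CC1=CC(=O)C[C@]2(C)CC[C@H]([C:2](C)=[O:1])C[C@]12O.[RuH:6]1<-2<-3<-4<-5<-6(<-[cH]7[cH]6[cH]2[cH]5[cH]3[cH]47)<-[NH:4](C)CC[O]1>>CC1=CC(=O)C[C@]2(C)CC[C@H]([C@@H:2](C)[OH:1])C[C@]12O.[Ru:6]<-1<-2<-3<-4<-56(<-[cH]7[cH]1[cH]5[cH]2[cH]3[cH]47)[O]CC[N:4]6C`.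

In kind, the step is a transfer of two hydrogens, one from ruthenium and one from nitrogen, to a carbonyl group. At the start Ru6 holds benzene and an amino alkoxide, and we see the hydride H6 on the metal and the proton H4 on N4, which also bears a methyl group. An ethylene link joins N4 to the alkoxide oxygen, and together they complete a five-membered ring with Ru6. Both geometries and energies are those of OrbMol v2, which is a neural network potential. By the drawing, C2-H6 and O1-H4 form while Ru6-H6 and N4-H4 break, which leaves an alcohol at C2, with its configuration drawn, and an amido nitrogen at N4, still bonded to Ru6. The enone and the ring hydroxyl stay as they are.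

Now we ask what the drawing leaves open. Do the partners lie apart, or together? At the start and at the end the two drawn molecules lie together as a single complex. No bond lengths are given for the start and the end, as too few were checked.

How far has each hydrogen travelled at the saddle point, and what do the atoms around them do? Ru6-H6 is 1.90 Å in the transition structure, and C2-H6 is 1.21 Å at the transition state. N4-H4 reads 1.20 Å at the transition state, and O1-H4 stands at 1.31 Å at the transition state. O1-C2 is 1.33 Å at the saddle, and Ru6-N4 is 2.09 Å at the saddle point. The angle Ru6-H6-C2 measures 153° in the transition state, and the angle N4-H4-O1 measures 170° at the saddle point. At the saddle point the hydride lies nearer to carbon than to the metal but still bridges both, and the proton is on the move.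

Do the hydride and the proton travel in one stretch of the path, or does something wait between them? The path runs through to the alcohol, and it is less sure that no ion pair, with the hydride alone moved, lies on the way behind a saddle point of its own. OrbMol v2 aims to copy ωB97M-V/def2-TZVPD; a small network trained at that level on like steps corrected its electronic energies. What does the step cost, then? Counting starts at the starting minimum, with gas-phase electronic energy. The path opens with a climb of 17.0 kcal/mol to the saddle point. The start is one located arrangement of the partners, in one conformer, which need not be the lowest. The step ends 3.7 kcal/mol above its start, which leaves a barrier that comes to 13.3 kcal/mol for the way back. The electronic energies contain no zero-point energy, while a hydrogen moves in this step.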